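`FC(F)(F)c1ccc(/[CH:5]=[CH:1]/[CH2:3][SiH3:8])cc1>>FC(F)(F)c1ccc([C@@H:5]([CH:1]=[CH2:3])[SiH3:8])cc1`

`COC/[CH:5]=[CH:1]/[CH2:3][SiH3:8]>>COC[C@H:5]([CH:1]=[CH2:3])[SiH3:8]`

One class holds both reactions shown: taken from left to right as drawn, either one is a 1,3-silyl shift of an allylsilane.

Both reactions have the same reacting frame: a chain of three carbons, C3, C1 and C5, with a silyl group whose silicon is Si8. On the left-hand side of each stands an allylsilane: Si8 is bonded to the methylene carbon C3, and C1 and C5 are the two carbons of the double bond. On the right-hand side stands its isomer, with Si8 on C5, a stereocentre as drawn, and with C3 as the methylene end of a terminal vinyl group. In both reactions, the Si8-C5 bond is new on the right-hand side and the Si8-C3 bond is gone; C1-C5 drops to a single bond and C3-C1 rises to a double bond. The one group that is changed is bonded to C5: a ring in the 4-(trifluoromethyl)phenyl member, attached through the carbon para to the trifluoromethyl group, and a chain in the methoxymethyl member, attached through its methylene carbon, which carries the methoxy oxygen. On each side, the group sits directly on an atom whose bonds change. On the left-hand side, C5 carries the group and C1 separates it from C3; on the right-hand side, C5 carries both the group and Si8.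

The four numbers rest on the structures optimised in the gas phase; what is compared throughout is the electronic reaction energy at B3LYP-D3(BJ)/def2-SVP; both reaction energies are defined alike: the difference between the reactant and the product, each at its lowest located minimum, with the left-hand side subtracted; a difference of 1.0 kcal/mol or less is too close to call; above that, the lower reaction energy is the more negative or less positive one. The 4-(trifluoromethyl)phenyl member has a reaction energy of 6.5 kcal/mol in the gas phase, the methoxymethyl member one of 1.0 kcal/mol; the difference comes to 5.5 kcal/mol, and the lower value belongs to the methoxymethyl member. For the reaction energy in a conductor-like polarizable continuum model of acetonitrile the calculation returns 6.6 kcal/mol for the 4-(trifluoromethyl)phenyl member and 1.3 kcal/mol for the methoxymethyl member: a difference of 5.3 kcal/mol, and the methoxymethyl member lies lower. On paper, the methoxymethyl member's reaction forwards and the 4-(trifluoromethyl)phenyl member's backwards add up to an exchange, whose energy is the methoxymethyl member's reaction energy less the 4-(trifluoromethyl)phenyl member's. Between the gas phase and the conductor-like model of acetonitrile the shifts in reaction energy are +0.1 kcal/mol for the 4-(trifluoromethyl)phenyl member, +0.3 kcal/mol for the methoxymethyl member; with its sign, the difference is -5.5 kcal/mol before and -5.3 kcal/mol after the change, 0.2 kcal/mol apart. For 241 pairs from 183 reactions of the class, by size, reaction energies shift by 0.1 kcal/mol in the median and differences change by 0.2 kcal/mol; eight in ten differences change by no more than 0.5 kcal/mol; 133 pairs can be ranked in the gas phase, and in the conductor-like model of acetonitrile the ranking is unchanged in 122, reversed in none and lost, as too close, in 11; that count includes this pair. For one more pair from the class, the difference in the gas phase serves as the estimate in the conductor-like model of acetonitrile, to within 0.5 kcal/mol eight times out of ten; of the 133 ranked pairs the ranking survives in 122; in this class one reaction energy alone shifts no more than a difference changes: 0.1 kcal/mol against 0.2 kcal/mol in the median; the accuracy of the continuum model is not what these counts test. This pair's own difference changes by 0.2 kcal/mol between the two settings, within the rule's 0.5 kcal/mol; in the gas phase as in the conductor-like model of acetonitrile, the lower reaction energy belongs to the methoxymethyl member.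

How often such an estimate holds was counted on some computed cases of the class; for further cases it may hold less often.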